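Notes on the drawing, groups at the reacting atoms: `COC(=O)[C:3]1=[CH:6][C@H:2]2C[C@@H](OC(C)=O)[C@@H:7]1[O:8][C:1]2=O>>COC(=O)[C:3]1=[CH:7][C@H](OC(C)=O)C[CH:2]=[CH:6]1.O=[C:1]=[O:8]`. C3 carries the methyl ester group and is double-bonded to C6, which bears one hydrogen. C7, joined to C3, bears one hydrogen and O8, and its other ring neighbour is the carbon with the acetoxy group. C2, joined to C6, bears one hydrogen, and its other ring neighbour is a plain methylene. C1 is a carbonyl carbon: besides its double-bonded oxygen it has one link to C2 and one to O8. The reactant's all-carbon ring has six atoms and holds one double bond. C1 and O8 span that ring as a cyclic ester, joining C2 to C7. In the step itself, C2-C1 breaks and C7-O8 breaks, and C1 leaves with both its oxygens as carbon dioxide, in which O8-C1 rises to a double bond. In the ring, C6-C3 drops to a single bond, while C2-C6 and C3-C7 each rise to a double bond. The ring is now a diene, and C2 and C7 each bear a hydrogen alone beyond their ring bonds. For this reaction's class there is a card (a summary in numbers, counted over reactions of one class), made from 57 reactions that we computed ourselves; as drawn, each is a retro-Diels-Alder loss of carbon dioxide from the bicyclic adduct of a 2-pyrone and an alkene; they all start from the adduct of 2-pyrone, methyl 2-pyrone-3-carboxylate or methyl 2-pyrone-5-carboxylate, and a monosubstituted alkene. The level is ωB97M-V/def2-TZVP//B3LYP-D3(BJ)/def2-SVP in the gas phase, the energies are electronic, and a barrier counts from the minimum at the reactant end of the path. With 38.5 kcal/mol as their median, eight of ten of the card's barriers fall between 35.9 kcal/mol and 39.8 kcal/mol. For a member left out, the estimate by the others' median lies 1.1 kcal/mol from its calculated barrier on the mean; it comes within two kcal/mol for 81% of the members. The estimate for this reaction is 38.4 kcal/mol: the median of the members beside it. 39.7 kcal/mol is the barrier from this reaction's own calculation. The range of eight in ten of the card's barriers has this one at its upper edge, within 0.1 kcal/mol of that end. The estimate came out 1.3 kcal/mol too low, a miss about as large as the card's mean error of 1.1 kcal/mol. At the saddle point, for C2-C1 the card's middle eight tenths run from 1.79 Å to 1.84 Å, the card's estimate is 1.83 Å, the calculated length 1.83 Å; for C7-O8 the card's middle eight tenths run from 2.12 Å to 2.19 Å, the card's estimate is 2.14 Å, the calculated length 2.13 Å.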